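Notes to self on this step, for when I come back to it.

Start with the reactant, `N#CCC[CH2:8][N+:7]#[C-:2]`. C8 is a methylene carbon, one of three methylene groups in a row, and the far side of that row ends in a cyano group. On C8 sits N7, and N7 is triple-bonded to the terminal carbon C2. As drawn, N7 bears the plus charge and C2 the minus charge. C2 has one neighbour here, N7, while N7 has two, C8 and C2.

Now the other side, `N#CCC[CH2:8][C:2]#[N:7]`. C8 is still in its chain, but its neighbour at this end is now C2. N7 has become the terminal atom, with C2 as its one neighbour. The formal charges are gone, and a cyano group stands at each end of the chain. A triple bond between C2 and N7 is drawn in both structures. The cyano group at the other end of the chain is drawn the same way on both sides, and none of its atoms is involved in the change.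

C8-C2 forms. C8-N7 breaks. That is the full list, one bond of each kind, and C8 is the atom they share.

As drawn, from left to right, this step is a rearrangement of an isocyanide to a nitrile.

What is open? How high is the barrier for this step? Where on the path does the transition state lie? How many stages does the path have? And what is the energy difference between the two ends?

Conventions, before any number goes down. Unless something else is named, an energy here is an electronic energy at B3LYP-D3(BJ)/def2-SVP in the gas phase, and a barrier is counted from the minimum at the reactant end of the path. For the bonds, the charges are IAO charges and the bond orders are of Wiberg's kind, in the IAO basis.

The thing to watch along the path is C8, with a distance and a bond order to each of its two partners, C2 and N7. On the climb, 49% into the stretch of the path in which the bonds change, the electronic energy at B3LYP-D3(BJ)/def2-SVP in the gas phase stands at 42.3 kcal/mol above the minimum at the reactant end of the path; C8-C2 is 1.87 Å long (bond order 0.43), C8-N7 is 1.79 Å long (0.55).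

How high does the climb go? For the whole step the calculation gives a 43.4 kcal/mol barrier in electronic energy above the minimum at the reactant end of the path at B3LYP-D3(BJ)/def2-SVP in the gas phase. Beside it stands a 37.9 kcal/mol barrier in electronic energy above the minimum at the reactant end of the path at ωB97M-V/def2-TZVP//B3LYP-D3(BJ)/def2-SVP in the gas phase.

And where on the path is that summit? The transition state lies at 58% of the stretch of the path in which the bonds change, and judged by how far the bond changes have come, the transition state is central.

At what point does each of the two bonds reach the midpoint of its change? C8-C2 reaches half of its change at 58% of the stretch of the path in which the bonds change, and C8-N7 reaches half of its change at 52% of that stretch.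

How many stages, then? Along the path the bonds change in one stage.

Next, the far side of the summit, with the same two distances from C8 and the same two bond orders to look at. Past the summit, 99% into the stretch of the path in which the bonds change, the electronic energy at B3LYP-D3(BJ)/def2-SVP in the gas phase stands at 17.2 kcal/mol above the minimum at the reactant end of the path; C8-C2 is 1.54 Å long (bond order 0.98), C8-N7 is 2.26 Å long (0.06).

At 99% of that stretch the path is not yet at its end: the energy there lies 37.1 kcal/mol above the minimum at the product end of the path. Next comes a reaction energy in electronic energy between the minima at the two ends of the path at B3LYP-D3(BJ)/def2-SVP in the gas phase that comes to -19.9 kcal/mol.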